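The groups on the reacting atoms can be read straight off the drawing: `CC/[N:7]=[C:8](\C)[N:5](CC#N)[C:9](C)=O>>CC[N:7](/[C:8](C)=[N:5]/CC#N)[C:9](C)=O`. As drawn, from left to right, this step is a 1,3-shift of an acyl group between the two nitrogens of an amidine. In the reactant N5 carries three substituents: the acetyl group through C9, a cyanomethyl group, and the amidine carbon C8. C8 bears a methyl group and is double-bonded to N7, whose only other substituent is an ethyl group. C9 is a carbonyl carbon with a methyl group of its own. The acetyl group changes its nitrogen: C9-N5 breaks and C9-N7 forms. In the same step N5-C8 rises to a double bond and C8-N7 drops to a single bond. What is new in the product is an amide nitrogen, N7, bearing the ethyl and acetyl groups, and an imine-type nitrogen, N5, double-bonded to C8 and bearing the cyanomethyl group alone. Geometries from B3LYP-D3(BJ)/def2-SVP; on them electronic energies in the gas phase, barriers from the reactant at its lowest located minimum. -0.4 kcal/mol: by so much this step's barrier moves from B3LYP/def2-SVP, 30.6 kcal/mol, to B3LYP-D3(BJ)/def2-SVP, 30.2 kcal/mol. Its class, 76 steps computed alike, has a median of -0.2 kcal/mol for that change, with eight of ten from -1.0 kcal/mol to +0.7 kcal/mol: this step lies inside that span. Between B3LYP/def2-SVP and B3LYP-D3(BJ)/def2-SVP the class's median move is small, -0.2 kcal/mol: on a next step of this class computed alike it is the allowance that counts: 0.9 kcal/mol around the barrier at B3LYP/def2-SVP with the median added, as in eight of ten or more of these steps. Taken as it is, this step's barrier at B3LYP/def2-SVP misses the one at B3LYP-D3(BJ)/def2-SVP by 0.4 kcal/mol; the class's median added gives a sum of 30.4 kcal/mol, 0.2 kcal/mol away: within the allowance. The 76 steps counted include this step.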